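Start with the groups on the reacting atoms, straight from the drawing: `CC(=O)[C:2]#[N+:1][O-:7].O=[N+]([O-])[CH:4]=[CH2:6]>>CC(=O)[C:2]1=[N:1][O:7][C@H:4]([N+](=O)[O-])[CH2:6]1`. The step drawn here, read from left to right, is a 1,3-dipolar cycloaddition of a nitrile oxide to an alkene.

On the left stand two molecules. One is acetyl nitrile oxide: C2 carries the acetyl group through its carbonyl carbon and has a triple bond to N1, and N1 holds O7, with a formal plus charge on N1 and a formal minus charge on O7. The other is nitroethene: C4 carries the nitro group and one hydrogen, and C6 is the methylene end of the double bond. On the right stands one molecule, a five-membered isoxazoline ring running C2, N1, O7, C4, C6 and back to C2. Two bonds are new: C2-C6 forms between the nitrile oxide carbon and the methylene end, and O7-C4 forms between the oxide oxygen and the nitro-bearing carbon. No pair of atoms bonded on the left comes apart on the right. C2-N1 drops to a double bond, and C6-C4 drops to a single bond. The formal charges on N1 and O7 are gone as drawn. In the ring, C4 is bonded to O7 and to the nitro nitrogen, and it is drawn as a stereocentre with a defined configuration. C6 is now a ring methylene between C2 and C4.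

A reaction energy is the difference between the separate, relaxed molecules of the two sides; the comparison is of electronic energies in the gas phase; one set of geometries, optimised at B3LYP-D3(BJ)/def2-SVP, serves both levels. The reaction energy of this step is -41.3 kcal/mol at B3LYP/def2-SVP, -47.0 kcal/mol at B3LYP-D3(BJ)/def2-SVP: a shift of -5.7 kcal/mol. Among the 1,539 steps counted for this class, the shift has its median at -7.3 kcal/mol; -8.8 kcal/mol to -5.9 kcal/mol holds eight of ten; among those counted, this step lies over that span. On a further step of the class, take 7.3 kcal/mol off its reaction energy at B3LYP/def2-SVP to estimate the one at B3LYP-D3(BJ)/def2-SVP, give or take 1.5 kcal/mol (how far that span reaches from its median); such a margin covers the move from one level to the other and says nothing of the error left at the second. This step by the rule: -41.3 kcal/mol less 7.3 kcal/mol comes to -48.6 kcal/mol; the value computed at B3LYP-D3(BJ)/def2-SVP is -47.0 kcal/mol, 1.6 kcal/mol away, outside the margin. On the same geometries the more reliable ωB97M-V/def2-TZVP gives this step a reaction energy of -54.7 kcal/mol.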